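`COC(=O)[CH:6]=[N+:2]=[N-:8].Fc1c(F)c(F)c(C[C:4]#[CH:1])c(F)c1F`

Two bonds have to be made, C6-C4 and N8-C1, in the step `COC(=O)[CH:6]=[N+:2]=[N-:8].Fc1c(F)c(F)c(C[C:4]#[CH:1])c(F)c1F>>COC(=O)[C@@H:6]1[N:2]=[N:8][CH:1]=[C:4]1Cc1c(F)c(F)c(F)c(F)c1F`. As drawn, from left to right, this step is a 1,3-dipolar cycloaddition of a diazo compound to an alkyne.

On the left stand two molecules. In the diazo compound, C6 carries the ester group and one hydrogen and is joined to N2, with N8 at the end of the chain. In the alkyne, C1 is the terminal carbon with its hydrogen, and C4 carries a methylene group tied to a benzene ring with five fluorines. Join C6 to C4 and N8 to C1, and a ring closes. C6-N2 drops to a single bond, and C4-C1, drawn triple on the left, is drawn double on the right. The product as drawn has a ring of five atoms: C6, N2, N8, C1 and C4. C1 keeps its hydrogen, C4 keeps the methylene group, and the ester group stays on C6. None of the bonds of the fluorinated ring is touched.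

A chemist with a pencil can get that far from the drawing. What the drawing leaves open is how the energy runs along the way, and how the two new bonds share the work.

Here the level is B3LYP-D3(BJ)/def2-SVP in the gas phase, energies are told in electronic energy and a barrier is measured from the complex of the two partners, save where something else is named. By bond order is meant the Wiberg bond order in the IAO basis.

Take the atom pairs C6 and C4, N8 and C1. 4% of the way along the stretch of the path in which the bonds change, the electronic energy at B3LYP-D3(BJ)/def2-SVP in the gas phase lies 14.5 kcal/mol above the complex of the two partners; C6-C4 measures 2.65 Å (bond order 0.06), N8-C1 measures 2.46 Å (0.07).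

Where does the transition state lie? The transition state is reached at 36% of the stretch of the path in which the bonds change. The climb to that saddle point comes out as a barrier of 23.8 kcal/mol above the complex of the two partners, in electronic energy at B3LYP-D3(BJ)/def2-SVP in the gas phase, beside a barrier of 26.6 kcal/mol above the complex of the two partners, in electronic energy at ωB97M-V/def2-TZVP//B3LYP-D3(BJ)/def2-SVP in the gas phase. At the transition state the reacting atoms form a ring of five atoms, and the non-reacting carbonyl group on C6 is s-trans: its oxygen lies on the side of its bond to C6 away from the double bond C6-N2.

Which of the two new bonds has come further at that point? At the transition state, C6-C4 and N8-C1 are about equally far along. And how far have the two of them come there? The two forming bonds have made 30% of their change in bond order at the transition state, on average: by that measure (under 40% early, over 60% late) it is early; where it lies on the way, in per cent of the stretch, is another measure. Do C6-C4 and N8-C1 change together or one after the other? Along the path C6-C4 and N8-C1 change together.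

Back to C6-C4 and N8-C1 once more. 76% of the way along the stretch of the path in which the bonds change, the electronic energy at B3LYP-D3(BJ)/def2-SVP in the gas phase lies 4.0 kcal/mol below the complex of the two partners; C6-C4 measures 1.85 Å (bond order 0.81), N8-C1 measures 1.75 Å (0.84). From the point at 76% of that stretch the energy has 34.9 kcal/mol yet to fall to the minimum at the product end of the path. Overall the step shows a reaction energy that comes to -38.9 kcal/mol between the minima at the two ends of the path, in electronic energy at B3LYP-D3(BJ)/def2-SVP in the gas phase.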